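Both reactions start from the same sulfur partner, `CSO`, and from a terminal alkyne, and both build the same kind of product. Drawn for the 2-fluorophenyl member, the step is `Fc1ccccc1C[C:1]#[CH:4].C[S:8][OH:9]>>C[S@:8]([C:1](Cc1ccccc1F)=[CH2:4])=[O:9]`. Reading across the arrow, C1-S8 forms and C4-H9 forms, while O9-H9 breaks. H9 therefore moves from oxygen to the terminal carbon. C4 ends as the methylene end of a new alkene, and C4-C1 drops to a double bond. O9 stays on S8 and ends as the sulfoxide oxygen, with S8-O9 rising to a double bond, and S8 keeps its methyl group.

The one change lies in the side chain of the alkyne. In `[CH:4]#[C:1]Cc1ccccc1F` and in `[CH:4]#[C:1]CO[Si](C)(C)C` a methylene carbon is joined to C1, and that carbon holds the group that varies. In the first, it is joined to a ring carbon, with fluorine on the neighbouring ring carbon. In the second, it is joined to an oxygen that leads on to silicon. Neither group sits on an atom that gains or loses a bond. The methylene carbon stands next to C1, and the varied group stands one atom further off.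

A chemist planning this addition has a few plain questions. What does this swap do to the barrier? Does anything shift at C1, the reacting atom nearest the change? How does the hydrogen transfer look in each member? Where does each step end?

Start with the barrier. Read every energy as electronic energy at ωB97M-V/def2-TZVP on geometries from B3LYP-D3(BJ)/def2-SVP in the gas phase unless the sentence names something else, and every barrier as measured from the complex of the two partners. From the 2-fluorophenyl member to the trimethylsiloxy member the barrier in electronic energy above the complex of the two partners at ωB97M-V/def2-TZVP//B3LYP-D3(BJ)/def2-SVP in the gas phase goes down by 1.1 kcal/mol, from 18.9 kcal/mol to 17.8 kcal/mol.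

Now for the transition state of each member. The charges are IAO charges and the bond orders are of Wiberg's kind, in the IAO basis, at B3LYP-D3(BJ)/def2-SVP. The varied group stands nearest C1, the carbon that takes on sulfur. At that carbon, the calculation has a charge of -0.02 e on C1 at the transition state of the 2-fluorophenyl member beside a charge of -0.04 e on C1 at the transition state of the trimethylsiloxy member. For the three bonds drawn above and the other reacting atoms, the two members are about the same in the share of its change in bond order that C4-H9 has made, the share of its change in bond order that C1-S8 has made, the share of its change in bond order that O9-H9 has made, the charge on C4, the charge on S8, the charge on O9 and the charge on H9, all at the transition state.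

H9 is caught between two atoms at the saddle point. How do its old bond and its new bond compare in each member? O9-H9 and C4-H9 are about equally far along at the transition state of the 2-fluorophenyl member, and O9-H9 and C4-H9 are about equally far along at the transition state of the trimethylsiloxy member.

From there each path runs on to its sulfoxide, `C=C(Cc1ccccc1F)[S@@](C)=O` in one case and `C=C(CO[Si](C)(C)C)[S@@](C)=O` in the other. The reaction energy in electronic energy between the minima at the two ends of the path at ωB97M-V/def2-TZVP//B3LYP-D3(BJ)/def2-SVP in the gas phase for the 2-fluorophenyl member, -25.5 kcal/mol, and that for the trimethylsiloxy member, -25.7 kcal/mol, are about the same.

What do the barriers look like with the method used for the geometries? For the fluorinated compound, the calculation shows a barrier of 16.1 kcal/mol in electronic energy above the complex of the two partners at B3LYP-D3(BJ)/def2-SVP in the gas phase for the 2-fluorophenyl member. Alongside it stands a barrier of 14.3 kcal/mol in electronic energy above the complex of the two partners at B3LYP-D3(BJ)/def2-SVP in the gas phase for the trimethylsiloxy member.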